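`[RhH2+:4]<-1<-2(<-[P:6](CC[P:2]1(C)C)(C)C)(<-[OH]C)<-[CH2:3]=[CH:1]2C[C@@H](C[C@H]1C(C)=CC[C@@H]2[C@]1(C)CCCC2(C)C)O`

Look first at the organic partner: an alcohol chain that ends in an alkene, C3 and C1, held side-on by Rh4, and that carries at its far end a pair of fused carbon rings.

`[RhH2+:4]<-1<-2(<-[P:6](CC[P:2]1(C)C)(C)C)(<-[OH]C)<-[CH2:3]=[CH:1]2C[C@@H](C[C@H]1C(C)=CC[C@@H]2[C@]1(C)CCCC2(C)C)O>>[RhH+:4]<-1([C@@H:1]([CH3:3])C[C@@H](C[C@@H]2[C@@]3(C)CCCC(C)(C)[C@@H]3CC=C2C)O)(<-[P:2](C)(CC[P:6]1(C)C)C)<-[OH]C`

As drawn, the step is an insertion of an alkene into one rhodium-hydrogen bond of a cationic dihydride. How do you read the drawing? An arrow shows a ligand atom that lends electrons to the metal, and neighbouring carbons with arrows are held side-on as one unit. What sits on the metal besides the alkene? The ligands on Rh4 at the start include bis(dimethylphosphino)ethane and methanol. You also count a second hydrogen on Rh4, beside H4. The system bears a single positive charge, with no counterion. The alkene starts lined up with the bond from Rh4 to H4, so no turn is in the barrier. The source of the structures and energies is a neural network potential, OrbMol v2. The forecaster worked blind: it saw the drawing, the type of step and a note on the start, and no number.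

The forecaster read the metal as a cationic centre held by a tightly chelating, strongly donating diphosphine, with a weakly bound methanol and a pair of hydrides. Its first thought was that the aligned alkene needed little reorganisation before H4 moved, and that a strong partner opposite H4 and the positive charge on the complex both pointed to a low barrier. It saw H4 going to the terminal carbon C3, leaving the metal on the internal carbon C1 as a secondary alkyl, which carried some cost in crowding. That cost seemed limited, because the flexible chain kept the fused rings and the remote hydroxyl well away from the metal, and the alkyl group on C1 could stabilise a partial positive charge that the forecaster, probably mistakenly, took to be building there; in such an insertion that charge normally builds on the carbon that receives the hydride, here C3. It also judged the starting alkene weakly held, as a cationic metal offered little back-donation, which made insertion cheaper still, and it settled on a barrier typical of a facile insertion. At the saddle it pictured H4 still clearly touching the metal, in a ring of Rh4, H4, C3 and C1, with the metal keeping substantial contact as in an agostic interaction.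

Now turn to the calculation. OrbMol v2 was fitted to ωB97M-V/def2-TZVPD, and a small network taught at this level on like steps corrected the electronic energies. Electronic energies hold no zero-point energy, while a hydrogen moves in this step. The measure is gas-phase electronic energy, from the first minimum. From that zero the insertion has to cross a 5.1 kcal/mol barrier. The path began from a single starting conformer. And where does the step finish? The end lies at 0.8 kcal/mol against the start, which counts as level. For the barrier the guess was 6.0 kcal/mol, 0.9 kcal/mol too high.

What happens at the bonds? C3-H4 forms, and Rh4-H4 and Rh4-C3 pass into an agostic contact. How far does the metal let go of H4? Rh4-H4 stands at 1.63 Å at the saddle, against 1.58 Å in the reactant form and 1.84 Å in the product form. The guess for Rh4-H4 at the saddle, 1.68 Å, came out 0.05 Å too long. And the alkene carbons? At the transition state Rh4-C3 measures 2.25 Å; it is 2.29 Å in the reactant form and 2.31 Å in the product form. Rh4-C1 moves from 2.16 Å at the saddle to 2.07 Å in the product form. C1-C3 passes from 1.37 Å in the reactant form to 1.42 Å at the transition state and to 1.49 Å in the product form. You can follow the migrating hydrogen through its angle as well. The angle Rh4-H4-C3 is 70° in the reactant form, about 90° at the saddle point and 97° in the product form. What do the phosphorus atoms do? Rh4-P2 measures 2.33 Å at the transition state, against 2.38 Å in the reactant form and 2.24 Å in the product form. Rh4-P6 moves from 2.25 Å through 2.30 Å in the transition structure to 2.36 Å. Where does the new bond settle? C3-H4 is 1.19 Å in the product form. The saddle-point length of C3-H4 is left out, as the method fixes it less well. The drawing leaves it out, but at the end H4 and C3 are still held by Rh4, an agostic contact. Forms with the ligands rearranged were not computed.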